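Note to self, starting from the drawing, `c1cc(C[C:7]#[CH:9])co1.C[S:6][OH:4]>>C[S@:6](/[CH:9]=[CH:7]/Cc1ccoc1)=[O:4]`: C9 is the terminal alkyne carbon and carries one hydrogen of its own, and C7, its partner in the triple bond, carries a methylene group that leads to the beta carbon of a furan ring. On the other molecule, S6 carries a methyl group and O4, and O4 carries H4. As drawn, from left to right, this step is a syn addition of a sulfenic acid to an alkyne over five centres, giving the vinyl sulfoxide. H4 changes partners: O4-H4 breaks and C7-H4 forms. Sulfur goes to the terminal carbon, with C9-S6 as the new bond there. The two new bonds land on the two carbons of one triple bond, one on each. In the product, C7-C9 is a double bond: C9 bears S6 and its own hydrogen, and C7 bears the former H4 and the methylene group. The drawing places S6 and H4 on one side of that double bond, with the methylene group across from S6. S6 now bears the methyl group, C9 and O4, the sulfoxide oxygen, which has lost its hydrogen; O4-S6 has gone from a single to a double bond, and S6 is drawn as a stereocentre. Gas phase, electronic energies, barriers from the separated molecules; the geometries come from B3LYP-D3(BJ)/def2-SVP. From B3LYP-D3(BJ)/def2-SVP to B3LYP-D3(BJ)/def2-TZVP this step's barrier goes from 8.9 kcal/mol to 10.4 kcal/mol: by +1.5 kcal/mol. The moves of 338 steps computed alike in its class have the median +1.7 kcal/mol; between +1.2 kcal/mol and +2.8 kcal/mol fall eight of ten moves: this step lies inside that span. The B3LYP-D3(BJ)/def2-TZVP barrier of a next step computed alike is estimated from its B3LYP-D3(BJ)/def2-SVP barrier by adding the class's median, and 1.1 kcal/mol is the allowance: in eight of ten cases or more a counted step stayed within the allowance. With nothing added this step's barriers at B3LYP-D3(BJ)/def2-SVP and at B3LYP-D3(BJ)/def2-TZVP lie 1.5 kcal/mol apart; the median puts the sum at 10.6 kcal/mol, a distance of 0.2 kcal/mol: within the allowance. This step is one of the 338 steps counted.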